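The forecaster thought of cost on seeing this drawing: `c1n(c2nccc(c2c1[C:1]#[CH:3])N)[C@@H]1O[C@@H]([C@H]([C@H]1O)O)CO.c1cc(ccc1F)C[N:7]=[N+:9]=[N-:6]>>c1cc(ccc1C[n:7]1[c:1]([cH:3][n:6][n:9]1)-c1c2c(n([C@H]3[C@H](O)[C@@H]([C@@H](CO)O3)O)c1)nccc2N)F`. The forecaster was given the structures, the changing bonds, the method and the questions, but no number.

The drawing shows a cycloaddition of an azide to a terminal alkyne that gives the 1,5-triazole. The drawing settles what must change. The alkyne carbon C1 carries the fused ring system, and C3 carries a hydrogen. N7 carries the fluorobenzyl group, and N6 is the terminal nitrogen of the azide. New bonds form between C3 and N6 and between C1 and N7.

How high should the barrier be? The forecaster reasoned that the azide would have to distort and the alkyne would have to give up linearity before the new bonds paid back. It thought that the ring on the alkyne would bring no activation from an acceptor group. The forecaster judged that the fluorobenzyl group would have little electronic effect. The forecaster expected slight help from conjugation of the aryl ring with the developing bonds. It expected some further cost where the benzyl group would meet the heteroaryl group at C1. The forecaster assumed that part of the contact between the partners would be lost at the transition state, which would raise the barrier.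

Which forming bond should be the shorter at the saddle point? The forecaster reasoned that the unsubstituted end of the azide could come close to the terminal carbon C3. It thought that attack there would place developing charge next to the aryl ring at C1. The forecaster expected repulsion to hold C1-N7 back because that bond would join two substituted centres. The forecaster concluded that C3-N6 would be the shorter bond and that C1-N7 would be the longer one.

Both geometries and energies were taken from the neural network potential OrbMol v2. The potential stands in for ωB97M-V with def2-TZVPD. A small network trained on similar steps at the potential's target DFT level corrected geometries and energies alike. The zero is the complex of the two partners, in gas-phase electronic energy.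

How do the two sides of the step compare in energy? The calculation gives a reaction energy that comes to -63.8 kcal/mol from the first minimum to the last.

How high is the barrier? The saddle point comes with a barrier of 27.8 kcal/mol. The blind guess of 24.0 kcal/mol for the barrier lay 3.8 kcal/mol too low. One arrangement and conformer of the partners was followed, and a lower one is not ruled out.

Next come the bonds at the transition state. GFN2-xTB supplied the Wiberg bond orders and the charges. The forming bonds show C3-N6 with a bond order of 0.32 in the transition structure and C1-N7 with a bond order of 0.22. The bonds of the alkyne and the azide appear as C3-C1 with a bond order of 2.51, N7-N9 with a bond order of 1.48 and N9-N6 with a bond order of 2.03.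

And the distances across the forming bonds? The optimised structure shows a C3-N6 separation of 2.09 Å in the transition state. The guess of 2.04 Å for C3-N6 turned out 0.05 Å too short. Across the other new bond it shows a C1-N7 length of 2.19 Å at the transition state. The forecast of 2.20 Å for C1-N7 was 0.01 Å too long. The drawing leaves out a hydrogen bond from a hydroxyl hydrogen of the substrate to N7, present at the start.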